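`CC(=O)/[CH:1]=[N+:4](/C)[O-:3].C/[CH:8]=[CH:2]\CC#N`

In the first molecule, C1 carries an acetyl group and one hydrogen. Next to it stands N4, which bears a methyl group and the formal positive charge, and N4 is bonded to O3, which bears the formal negative charge. In the second molecule, C8 carries a methyl group and C2 carries a methylene group that ends in a cyano group. The reaction as drawn is `CC(=O)/[CH:1]=[N+:4](/C)[O-:3].C/[CH:8]=[CH:2]\CC#N>>CC(=O)[C@H:1]1[N:4](C)[O:3][C@@H:2](CC#N)[C@H:8]1C`. As drawn, from left to right, this step is a 1,3-dipolar cycloaddition of a nitrone to an alkene.

Which bonds must change between the two sides? C1-C8 forms and O3-C2 forms. C1-N4 drops to a single bond, and C8-C2 drops to a single bond. The product holds a ring of five atoms, with C1, N4, O3, C2 and C8 running around it. The acetyl group stays on C1, the methyl groups stay on C8 and N4, and the cyano-bearing methylene group stays on C2.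

Where does the geometry of this step come from? The saddle point and the minima on both sides were optimised at B3LYP-D3(BJ)/def2-SVP, and the three other levels here are single points on those geometries. At this saddle point the reacting atoms form a ring of five atoms. It is exo, with methyl as the reference group, and s-trans at the carbonyl group on C1.

What does a change of level do to the barrier on these geometries? What follows is electronic energy at B3LYP-D3(BJ)/def2-SVP in the gas phase, with each barrier counted from the separated molecules, wherever nothing else is named. For the first single point the functional stays and the basis set changes, and set against B3LYP-D3(BJ)/def2-SVP, B3LYP-D3(BJ)/def2-TZVP//B3LYP-D3(BJ)/def2-SVP raises the barrier, counted from the separated molecules, by 5.4 kcal/mol; both barriers are in electronic energy in the gas phase. The second single point has another functional and another basis set, and set against B3LYP-D3(BJ)/def2-SVP, M06-2X/6-31G(d)//B3LYP-D3(BJ)/def2-SVP raises the barrier, counted from the separated molecules, by 1.3 kcal/mol; both barriers are in electronic energy in the gas phase. The third pairs that second functional with the basis set of the first single point, and set against B3LYP-D3(BJ)/def2-SVP, M06-2X/def2-TZVP//B3LYP-D3(BJ)/def2-SVP raises the barrier, counted from the separated molecules, by 5.8 kcal/mol; both barriers are in electronic energy in the gas phase.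

How high is the barrier at each level? The calculation starts from the geometry's own level, with a barrier of 8.1 kcal/mol in electronic energy above the separated molecules at B3LYP-D3(BJ)/def2-SVP in the gas phase. The first single point comes out with a barrier of 13.5 kcal/mol in electronic energy above the separated molecules at B3LYP-D3(BJ)/def2-TZVP//B3LYP-D3(BJ)/def2-SVP in the gas phase. The second comes out with a barrier of 9.4 kcal/mol in electronic energy above the separated molecules at M06-2X/6-31G(d)//B3LYP-D3(BJ)/def2-SVP in the gas phase. The third comes out with a barrier of 13.9 kcal/mol in electronic energy above the separated molecules at M06-2X/def2-TZVP//B3LYP-D3(BJ)/def2-SVP in the gas phase.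

And what separates the two sides of the step, once the ring has closed and the product has relaxed? The geometry's own level has a reaction energy that comes to -27.6 kcal/mol in electronic energy between the separate, relaxed molecules of the two sides at B3LYP-D3(BJ)/def2-SVP in the gas phase. The first single point yields a reaction energy that comes to -19.8 kcal/mol in electronic energy between the separate, relaxed molecules of the two sides at B3LYP-D3(BJ)/def2-TZVP//B3LYP-D3(BJ)/def2-SVP in the gas phase. The second yields a reaction energy that comes to -38.6 kcal/mol in electronic energy between the separate, relaxed molecules of the two sides at M06-2X/6-31G(d)//B3LYP-D3(BJ)/def2-SVP in the gas phase. The third yields a reaction energy that comes to -31.1 kcal/mol in electronic energy between the separate, relaxed molecules of the two sides at M06-2X/def2-TZVP//B3LYP-D3(BJ)/def2-SVP in the gas phase.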